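How high is the barrier in this step? Begin with the drawing: `[RhH2+:6]<-1<-2(<-[CH2:1]=[CH:3]1C[C@@]1(C(=O)[C@@H](C)SC1=O)C)(<-[P:4](c1ccccc1)(CC[P:5]2(c1ccccc1)c1ccccc1)c1ccccc1)<-[OH]C>>[RhH+:6]<-1([C@H:3]([CH3:1])C[C@]2(C)C(=O)[C@H](SC2=O)C)(<-[OH]C)<-[P:5](c2ccccc2)(c2ccccc2)CC[P:4]1(c1ccccc1)c1ccccc1`

What happens here is a hydride shift from a cationic rhodium dihydride to the end carbon of a bound alkene. Rh6 holds the alkene side-on through C1 and C3, and H6 sits on the metal beside it. Behind both geometries and energies stands a neural network potential named OrbMol v2. The ligands of Rh6 at the start include bis(diphenylphosphino)ethane and methanol. A second hydrogen on Rh6 carries no label and stays in place through the step. C3 leads through a methylene group to a ring carbon bearing a methyl group, and that ring contains sulfur and two carbonyl groups. The ring only rides along. This is a single step of the cycle, from a complex taken as already formed. Which bonds take part? C1-H6 forms while Rh6-H6 and Rh6-C1 turn into an agostic contact. At the end C3 is bonded to Rh6, and C1 has become a methyl group.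

Is the alkene ready for H6? At the start the alkene is already lined up with the bond from Rh6 to H6. What charge does the complex carry? The whole carries one positive charge, and no counterion was included. Were other arrangements around the metal tried? Forms with the ligands rearranged were not computed. Does the metal keep any hold on the new methyl group? The drawing leaves it out, but at the end H6 and C1 are still held by Rh6, an agostic contact.

Now follow the geometry. How far does H6 travel from the metal? Rh6-H6 comes to 1.62 Å at the saddle, against 1.58 Å in the first minimum and 1.84 Å in the second minimum. Does C1 stay on the metal? In the first minimum Rh6-C1 is 2.26 Å, at the saddle point 2.24 Å, in the second minimum 2.31 Å. What becomes of the alkene bond? In the first minimum C3-C1 is 1.37 Å, at the transition state 1.42 Å, in the second minimum 1.50 Å. And the hold on C3? At the transition state Rh6-C3 is 2.14 Å, in the second minimum 2.06 Å. Do the phosphorus atoms take part? In the first minimum Rh6-P5 is 2.37 Å, at the transition state 2.32 Å, in the second minimum 2.24 Å. At the transition state Rh6-P4 comes to 2.31 Å; it is 2.26 Å in the first minimum and 2.36 Å in the second minimum. How far along is the new bond? C1-H6 is 1.19 Å in the second minimum. No length is given for C1-H6 at the saddle, where the method is less certain.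

Then the energies. OrbMol v2 was fitted to ωB97M-V/def2-TZVPD, and a small network taught at that level on like steps corrected its electronic energies. Zero-point energy is missing from the electronic energies, and a hydrogen moves in this step. Values are gas-phase electronic energy, measured from the first minimum. The answer to the question is a climb of 6.1 kcal/mol to the saddle point. One initial conformer underlies the barrier. The second minimum faces a barrier that comes to 5.0 kcal/mol for the way back. The step ends 1.1 kcal/mol above its start.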